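The question is how the step `C/[CH:4]=[N+:3](/C)[O-:6].FC(F)(F)C[C:2]#[CH:5]>>C[C@@H:4]1[N:3](C)[O:6][CH:5]=[C:2]1CC(F)(F)F` runs along its path from the two reactants to the product, and where its transition state lies.

At the reactant end there are two separate molecules. One is `C/[CH:4]=[N+:3](/C)[O-:6]`. Its C4 bears a methyl group and a hydrogen and is double-bonded to N3. N3 carries the formal positive charge, a second methyl group and O6, and O6 carries the formal negative charge. The other is `FC(F)(F)C[C:2]#[CH:5]`. Its C2 and C5 are joined by a triple bond. C5 is the terminal carbon with one hydrogen, and C2 bears a methylene group that links it to the trifluoromethyl group.

As drawn, from left to right, this step is a 1,3-dipolar cycloaddition of a nitrone to an alkyne.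

The product `C[C@@H:4]1[N:3](C)[O:6][CH:5]=[C:2]1CC(F)(F)F` shows what must change. C4 is bonded to C2 there, and O6 is bonded to C5, so two bonds form, C4-C2 and O6-C5. C4-N3 drops to a single bond. C2-C5 is drawn as a double bond in the product, with C5 keeping its hydrogen. The formal charges on N3 and O6 are gone. A ring of five atoms results, made up of C4, N3, O6, C5 and C2, and the methyl group on C4, the methyl group on N3 and the methylene group on C2 stand outside it.

Two conventions come in here. The setting, unless another is named: electronic energy, B3LYP-D3(BJ)/def2-SVP, the gas phase, with a barrier measured from the complex of the two partners. Bond orders are Wiberg bond orders in the IAO basis and charges are IAO charges.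

The atoms to watch are the two pairs that must join, C4 with C2 and O6 with C5, and for them the calculation finds that the point at 24% of the stretch of the path in which the bonds change has an electronic energy at B3LYP-D3(BJ)/def2-SVP in the gas phase of 15.0 kcal/mol above the complex of the two partners, with 2.45 Å for C4-C2 (bond order 0.15), 2.22 Å for O6-C5 (0.18).

Where does the transition state lie on this stretch? 40% of the stretch of the path in which the bonds change lies before the transition state.

How high does it stand? The climb comes out as a barrier of 17.8 kcal/mol above the complex of the two partners, in electronic energy at B3LYP-D3(BJ)/def2-SVP in the gas phase. Beside it stands a barrier of 21.3 kcal/mol above the complex of the two partners, in electronic energy at ωB97M-V/def2-TZVP//B3LYP-D3(BJ)/def2-SVP in the gas phase.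

How far have the two forming bonds come at the transition state? Early or late is judged here by the bond orders: on average the two forming bonds have come 31% of their way at the transition state (early under 40%, late over 60%), which makes it early; the place on the way, in per cent of the stretch, is a second measure. The path has a single stage.

Then C4-C2 and O6-C5 are the bonds to read again: the point at 49% of the stretch of the path in which the bonds change has an electronic energy at B3LYP-D3(BJ)/def2-SVP in the gas phase of 16.7 kcal/mol above the complex of the two partners, with 2.13 Å for C4-C2 (bond order 0.43), 1.98 Å for O6-C5 (0.46).

From the point at 49% of that stretch the energy has 57.6 kcal/mol yet to fall to the minimum at the product end of the path. The calculation gives a -40.9 kcal/mol reaction energy between the minima at the two ends of the path, in electronic energy at B3LYP-D3(BJ)/def2-SVP in the gas phase.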